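Look at what is drawn on the board: `C=C(C)[C@H]1CC=C(C)[C@@]2([OH:1])[C@@H]1[C@H](c1ccc(Cl)cc1Cl)O[C@@H]2C(=O)OCC.Cn1cc[n+:8]([C:2](C)=O)c1.CC(=O)[O-:9]>>C=C(C)[C@H]1CC=C(C)[C@@]2([O:1][C:2](C)=O)[C@@H]1[C@H](c1ccc(Cl)cc1Cl)O[C@@H]2C(=O)OCC.CC(=O)[OH:9].Cn1cc[n:8]c1`. On the left you have three partners. The substrate carries a tertiary hydroxyl group, O1-H1. The acetyl methylimidazolium is a cation, with the acetyl carbon C2 attached to the ring nitrogen N8. The acetate bears its negative charge on O9. On the right, O1 carries the acetyl group, O9 carries the former H1, and the methylimidazole ring is neutral. Which bonds change? O1-C2 forms and H1-O9 forms, while C2-N8 breaks and O1-H1 breaks. What happens here is an acyl transfer from an acyl imidazolium ion to an alcohol, with a carboxylate taking the proton.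

What could you say from that alone? The forecaster was given the structures, the changing bonds, the method and what was asked, and no number. The forecaster reasoned that the acyl imidazolium is a very strong electrophile, which should keep the barrier low. The forecaster expected the tertiary O1 at the ring fusion to make the approach of the acyl group costly. It reasoned that the ester group and the ring ether oxygen make O1 somewhat less nucleophilic. The forecaster pictured the reactants in the gas phase as a tight ion pair. It reasoned that part of that electrostatic stabilization must be given up at the transition state. The forecaster inferred its barrier from these competing factors.

And the geometry? The forecaster reasoned that acetate in the gas phase is a strong base. It expected the hydroxyl group to become much more acidic as O1 bonds to the cationic acyl carbon. So the proton should have moved toward O9 at the saddle point. The forecaster judged that O1-C2 should be partly formed in an attack on a very reactive carbonyl, and that it should be clearly longer than a normal single bond.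

Now, what does the calculation say? The structures and energies stem from OrbMol v2, a neural network potential. The potential imitates ωB97M-V/def2-TZVPD. Each electronic energy includes a correction from a small network trained on like steps at the potential's target DFT level. The measure is gas-phase electronic energy, from the starting minimum; at the start of the path the molecules lie together as a single complex. How high is the climb? The computed step has a 15.3 kcal/mol barrier. The blind forecast of 16.0 kcal/mol for the barrier came out 0.7 kcal/mol too high. For the whole step, the calculation records a -8.3 kcal/mol reaction energy, from start to end of the path, where the products lie together as one complex. The barrier starts from one arrangement and conformer of the partners, and a lower one may exist.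

Turn to the geometry. Wiberg bond orders are those of GFN2-xTB. How far have the bonds changed at the saddle point? Take the two bonds that break. For the bond to the ring nitrogen, the computation shows C2-N8 of length 1.46 Å in the path's first minimum, and C2-N8 at 1.51 Å at the transition state. The hydroxyl bond shows O1-H1 at 0.99 Å at the reactant end of the path, and O1-H1 at 1.36 Å in the transition structure. In bond orders, these two come out as a bond order of 0.83 for C2-N8 and a bond order of 0.24 for O1-H1. The two forming bonds carry a bond order of 0.31 for O1-C2 and a bond order of 0.58 for H1-O9.

What about their lengths? At the acetyl carbon, the optimised structures place O1-C2 at 1.36 Å at the product end of the path, and O1-C2 at 1.99 Å at the saddle point. The forecast of 1.80 Å for O1-C2 came out 0.19 Å too short. Now the hydroxyl hydrogen and its new partner, O9. Here the calculation sets H1-O9 at 0.98 Å in the path's last minimum, and H1-O9 at 1.10 Å at the saddle point. The forecast of 1.20 Å for H1-O9 proved 0.10 Å too long. The electronic energies contain no zero-point energy, and a hydrogen moves in this step. The path ends with the imidazole off the carbon, and a shallow adduct in between cannot be ruled out at the reference level.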